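Look at what hangs on the reacting atoms in `Br[C:3]#[N+:9][O-:5].CO[C:1]1=[CH:8]CCC1=O>>CO[C@:1]12C(=O)CC[C@H:8]1[C:3](Br)=[N:9][O:5]2`. The small molecule is bromonitrile oxide, `[O-:5][N+:9]#[C:3]Br`. Its carbon, C3, carries the bromine and is drawn with a triple bond to N9. N9 carries a formal plus charge, and O5 at the end of the chain carries a formal minus charge. The other molecule, `CO[C:1]1=[CH:8]CCC1=O`, is a cyclopentenone with five carbons in its ring. C1 bears the methoxy group and is joined directly to the ketone carbon. C8, at the other end of the ring double bond, bears a hydrogen and is joined to a ring methylene. So the two ends of that double bond carry different things: C1 has an oxygen and a carbonyl carbon, while C8 has a hydrogen and a plain methylene.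

The product, `CO[C@@:1]12[O:5][N:9]=[C:3](Br)[C@@H:8]1CCC2=O`, shows which end goes where. C3 is now bonded to C8, and O5 is bonded to C1. That closes a new ring of five atoms, an isoxazoline made of O5, N9, C3, C8 and C1, and it shares one edge with the cyclopentanone. C1 now has four neighbours and no hydrogen: the methoxy oxygen, O5, the ketone carbon and C8. C8 keeps its hydrogen, and C3 keeps its bromine. Both formal charges are gone as drawn, and the ketone and the methoxy group come through unchanged. At the transition state, C1, C8, C3, N9 and O5 make up a ring of five atoms. This is the whole step: two molecules in, one product out, one transition state between them.

No structure was relaxed in a solvent: each number there rests on single points at the gas-phase geometries and is set against the gas phase; energies are electronic, at B3LYP-D3(BJ)/def2-SVP, the barrier counted from the complex of the two partners; 0.5 kcal/mol or less counts as about the same. The calculation gives a barrier of 7.3 kcal/mol in the gas phase for this cycloaddition. In acetonitrile the conductor-like model raises the barrier by 1.3 kcal/mol and SMD raises it by 0.6 kcal/mol. In toluene the conductor-like model raises the barrier by 0.6 kcal/mol and SMD raises it by 0.5 kcal/mol: the second counts as about the same as in the gas phase. Acetonitrile leaves the barrier 0.7 kcal/mol above where toluene leaves it, both in the conductor-like model. By charge is meant the IAO charge. The labelled atoms are C3, N9 and O5 of the nitrile oxide and C1 and C8 of the ring double bond: C3-C8 and O5-C1 form, C3-N9 drops to a double bond, and C8-C1 drops to a single bond. At the transition state the labelled atoms bear 0.14 e less charge, signs aside, than at the reactant end of the path. In every 100 steps computed alike whose labelled atoms bear over 0.10 e less charge, signs aside, at the transition state, acetonitrile in the conductor-like model lowers the barrier in 31, raises it in 33 and leaves it about the same in 36: this step belongs to the 33 with the higher barrier; in SMD acetonitrile raises this step's barrier.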